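Let us put the reactant on the board, `O=C[C@@H:3]1[O:9][CH2:4]1`, and read what hangs where. It has a three-membered ring made of C3, C4 and O9. C3 carries the aldehyde group and the hydrogen H3. C4 is a plain methylene, bonded to C3 and to O9. Beside it we draw the product, `[O-]C=[C:3]=[O+:9][CH3:4]`. There C4 has become a methyl group on O9, O9 bears a formal positive charge, and the former aldehyde oxygen bears a formal negative charge. To get from one drawing to the other, C3-H3 breaks, C4-H3 forms, and C3-C4 breaks. In the drawings C3-O9 rises to a double bond, as does the bond from C3 to the aldehyde carbon, and the aldehyde carbon-oxygen bond drops to a single bond. The carbon-oxygen bonds of the ring stay in place.

What would we say with the structures alone? We have a blind forecast to lean on. The forecaster reasoned that nothing in the medium would steady the separated charges of the product, so the product should lie high and the transition state should come late. It expected the ring bond C3-C4 to stretch first. The forecaster pictured C4 supported by the lone pairs of O9 and C3 supported by the neighbouring aldehyde group. Only then would H3 move from C3 to C4, so the path should show two stages under one transition state, ring cleavage and then hydrogen migration. The forecaster judged that a carbon-carbon cleavage, a hydrogen shift and an unsupported charge separation should make the climb very costly.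

Now we walk the path. We write two conventions on the board: the level is B3LYP-D3(BJ)/def2-SVP in the gas phase and the energies are given in electronic energy, unless something else is named; a barrier is counted from the minimum at the reactant end of the path; and bond orders are Wiberg bond orders in the IAO basis.

We begin at the reactant end and look at the triangle C3, C4, H3, where the hydrogen still sits on its original carbon: at 1% of the stretch of the path in which the bonds change the electronic energy at B3LYP-D3(BJ)/def2-SVP in the gas phase is 39.7 kcal/mol above the minimum at the reactant end of the path, with C4-H3 at 1.88 Å (bond order 0.02), C3-H3 at 1.11 Å (0.87), C3-C4 at 1.67 Å (0.88).

Next we ask where the top of the climb sits. In the calculation the transition state lies at 58% of the stretch of the path in which the bonds change. The height there comes out as a 78.5 kcal/mol barrier in electronic energy above the minimum at the reactant end of the path at B3LYP-D3(BJ)/def2-SVP in the gas phase. A single-point refinement on the same geometry yields a 77.1 kcal/mol barrier in electronic energy above the minimum at the reactant end of the path at ωB97M-V/def2-TZVP//B3LYP-D3(BJ)/def2-SVP in the gas phase. On the height, the blind forecast of 62.0 kcal/mol for the barrier in electronic energy above the minimum at the reactant end of the path at B3LYP-D3(BJ)/def2-SVP in the gas phase came out 16.5 kcal/mol too low.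

As for the position of that saddle point, the blind forecast that the transition state would be late holds: judged by how far the bond changes have come, the transition state is late.

Let us move beyond the saddle point and look at the same three contacts again, asking which carbon now holds the hydrogen and what remains across the ring: at 74% of the stretch of the path in which the bonds change the electronic energy at B3LYP-D3(BJ)/def2-SVP in the gas phase is 77.4 kcal/mol above the minimum at the reactant end of the path, with C4-H3 at 1.14 Å (bond order 0.80), C3-H3 at 1.75 Å (0.10), C3-C4 at 1.91 Å (0.27).

How are the three changes arranged along the way? For the two bonds to hydrogen, C3-H3 is half changed at 40% of the stretch of the path in which the bonds change, and C4-H3 is half changed at 45% of that stretch. For the ring bond, C3-C4 is half changed at 46% of that stretch. Turning to the sequence: the blind forecast that C3-C4 would change before C3-H3 along the path is one that these numbers lean against: they put C3-H3 ahead, though not by enough on every measure for a firm call.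

The forecast that the path would run in two stages does not hold: along the path the bonds change in one stage.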